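Begin at the reactant end of the path, before any bond has started to change. The whole step, with its labelled atoms, is `O=[C:8]1[C@@H:1]2C[C@@H](c3ccncc3)[C@@H:7]([CH:9]=[CH:2]2)[O:4]1>>O=[C:8]=[O:4].c1cc([C@@H]2C[CH:1]=[CH:2][CH:9]=[CH:7]2)ccn1`. The step drawn here, read from left to right, is a retro-Diels-Alder loss of carbon dioxide from the bicyclic adduct of a 2-pyrone and an alkene.

What do you have on the left? One molecule, `O=[C:8]1[O:4][C@@H:7]2[CH:9]=[CH:2][C@H:1]1C[C@H]2c1ccncc1`, a bicyclic cyclic ester. Find the two bridgehead carbons, C1 and C7. Three bridges of two atoms each run between them. One bridge is C8 and O4, a carbonyl carbon with its ring oxygen: C8 sits on C1, and O4 sits on C7. Another is C2 and C9, joined by a carbon-carbon double bond: C2 sits on C1, and C9 sits on C7. The remaining bridge is a methylene group on C1 and, on C7, a carbon that carries a pyridine ring. Any two of these bridges, with C1 and C7, make a six-membered ring.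

What stands at the reacting atoms? C1 carries one hydrogen, and the methylene group stands next to it. C7 carries one hydrogen as well as O4, and the carbon with the pyridine ring stands next to it. That ring is attached through the position opposite its nitrogen. C8 carries the carbonyl oxygen and no hydrogen. C2 and C9 each carry one hydrogen.

Which bonds must break? Two of them: C1-C8 and C7-O4. No new bond between separate atoms forms: one molecule goes in, and two come out. The bridge of C8 and O4 leaves the rest as carbon dioxide, `O=[C:8]=[O:4]`, and O4-C8 rises to a double bond.

And what of the part that stays? C1 and C7 have each lost a bond. C1-C2 rises to a double bond, C9-C7 rises to a double bond, and C2-C9 drops to a single bond. You are left with `[CH:2]1=[CH:1]C[C@@H](c2ccncc2)[CH:7]=[CH:9]1`, a six-membered ring with two carbon-carbon double bonds, and the methylene group and the carbon with the pyridine ring complete that ring between C1 and C7.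

A bond's progress is the share made of its change in Wiberg bond order from end to end of the path; the energies, electronic, in the gas phase, at B3LYP-D3(BJ)/def2-SVP, count from the minimum at the reactant end of the path. 31.9 kcal/mol is the barrier, -7.6 kcal/mol the reaction energy. The saddle point in numbers: C1-C8 1.78 Å (bond order 0.60) and C7-O4 2.20 Å (bond order 0.26). 54%: so far, on the mean, the two breaking bonds have come at the saddle point; over 246 steps of the class, computed alike, the median is 54%, and the middle eight tenths run from 53% to 55%: this step lies at that median. Of these steps the half with a reaction energy of -9.5 kcal/mol or under has its saddle points at a median of 54%, the other half at 54%: within a point of each other: in this class the two halves do not part; this step is of the less downhill half. Three classes computed alike, in the order of their median reaction energies, each with that median and with the median of how far the bonds have come at its saddle points: an allylboration of an aldehyde, 88 steps: -35.9 kcal/mol, 38%; this step's class, 246 steps: -9.5 kcal/mol, 54%; a [1,5]-sigmatropic hydrogen shift, 648 steps: -1.4 kcal/mol, 49%. Over the steps of this step's class the bond in C1-C8's place is the further along at the saddle point in 0 of every 100, the one in C7-O4's place in 100; in 0 the two are level or no call can be made; in this step C7-O4 is the further along. In this step's class the bonds have come within one point of the class's median in eight of ten or more of the steps: so much to allow for on a next step of the class.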